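In `C/[C:9](N)=[C:5](/N)[C:2](=[O:4])[OH:6]>>C[C@:9](N)([OH:6])[C:5](N)=[C:2]=[O:4]`, C9-O6 has to form and C2-O6 has to break. In this step, as in every member of its class, a carbon-oxygen bond forms, a carbon-oxygen bond breaks, a carbon-carbon single bond becomes a double bond and a carbon-carbon double bond becomes a single bond; the members are steps that start from one molecule, all from two public data sets and recomputed here. Of a structure only the changing bonds, and which of them have an atom in common, decide on membership; 10 non-hydrogen atoms is the largest member's size. The reactant is an open-chain carboxylic acid with four carbons in its backbone. Its acid carbon C2 bears the carbonyl oxygen O4 and the hydroxyl oxygen O6, and C2 is attached to the alkene carbon C5. C5 carries an amino group and is doubly bonded to C9, which carries a second amino group and a methyl group. As drawn, the methyl group on C9 and the amino group on C5 lie on opposite sides of the C5-C9 double bond. In this step the hydroxyl group passes from C2 to C9. C5-C9 drops to a single bond, and C2-C5 rises to a double bond. At the saddle point C2, C5, C9 and O6 form a ring of four atoms, and O4 lies outside it. The product is an amino-substituted ketene: C2 now bears C5 and O4, each by a double bond. C9 is now a stereocentre bearing the hydroxyl group, an amino group, the methyl group and C5. Gas phase, electronic energies, barriers from the minimum at the reactant end of the path; the geometries come from B3LYP-D3(BJ)/def2-SVP. The barrier of this step: 57.1 kcal/mol at B3LYP/def2-SVP; 57.0 kcal/mol at B3LYP-D3(BJ)/def2-SVP; the move, -0.1 kcal/mol. Eight of ten of the 302 steps of its class computed alike show a move between -1.1 kcal/mol and +0.2 kcal/mol, with a median of -0.4 kcal/mol: this step lies inside that span. A small median move, -0.4 kcal/mol: the allowance is what to mind; for a next step computed alike expect the barrier at B3LYP-D3(BJ)/def2-SVP within 0.7 kcal/mol of its barrier at B3LYP/def2-SVP plus the class's median: of the steps counted, eight of ten or more bear that out. With nothing added this step's barriers at B3LYP/def2-SVP and at B3LYP-D3(BJ)/def2-SVP lie 0.1 kcal/mol apart; once the median is added the distance is 0.3 kcal/mol (the sum: 56.7 kcal/mol): within the allowance; here the barrier at B3LYP/def2-SVP taken as it is lies nearer than the sum. This step is one of the 302 steps counted.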